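Take the fragmentation `[H]/N=[CH:5]\[O:9][CH2:8]O>>O[CH:8]=[O:9].N=[CH2:5]`, in which one molecule gives two. How high is the barrier, and how long are C5-H8, C8-H8 and C5-O9 at the transition state? The answer is wanted in the following convention. The RGD1 data set reports no path followed from this saddle point at a DFT level; it assigned the saddle point to this reaction with a trained classifier. The saddle point and the energies are the set's: electronic energies at B3LYP-D3/TZVP in the gas phase, each side as the set optimised it, each molecule on its own. Ours, at B3LYP-D3(BJ)/def2-SVP on the set's geometries, are the bond orders (Wiberg, IAO basis) and the IAO charges.

Read the reactant as drawn. O9 bridges two carbons: C5, which carries the imine nitrogen, and C8, which carries a hydroxyl group and H8. In the products C8 and O9 sit in `[O:9]=[CH:8]O`, while C5 and H8 sit in `[CH2:5]=N`. So C5-O9 breaks, C8-H8 breaks, and C5-H8 forms. C8-O9 rises to a double bond.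

What shape does the saddle point have? The reacting atoms are C5, O9, C8 and H8, and they close a ring of four atoms, with H8 held between the two carbons.

Where does H8 sit between C8 and C5? In the optimised saddle point C5-H8 at the transition state, 1.42 Å, is longer than C8-H8, 1.35 Å. How stretched is the carbon-oxygen bond that breaks? The same structure has a C5-O9 distance of 1.86 Å at the transition state.

How far has each bond come in bond order? On the three shares: C5-H8 stands at 40% of its change in bond order, C8-H8 stands at 50% of its change in bond order, and C5-O9 stands at 62% of its change in bond order. On the two bonds at C5: at the transition state, C5-H8 is less advanced than C5-O9. What of the bond that stays between C8 and O9? The analysis shows C8-O9 with a bond order of 1.21 at the transition state.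

Where does the saddle point lie between the two sides? On average, the three forming and breaking bonds have made 51% of their change in bond order on average, and this is a central transition state.

How high is the climb through this four-membered ring? The calculation gives a barrier of 69.4 kcal/mol above the reactant. What does the fragmentation cost or return overall? It comes with a reaction energy of 5.7 kcal/mol. For the back reaction there is a reverse barrier above the separate products that comes to 63.7 kcal/mol.

The answer: a barrier of 69.4 kcal/mol above the reactant at B3LYP-D3/TZVP; C5-H8 at 1.42 Å and C8-H8 at 1.35 Å and C5-O9 at 1.86 Å at the transition state.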